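`O=C1CC/[N+:7](=[CH:4]\c2ccccc2)[N-:5]1.C[CH:9]=[O:2]`

Start with the drawing, and look at what sits on or next to each reacting atom. In one partner, C4 carries a phenyl group and a hydrogen, and a double bond joins it to N7, the atom with the positive charge. N5, the atom with the negative charge, is bonded to N7 and to a carbonyl carbon. Two methylene groups link that carbonyl carbon back to N7, and this partner is a five-membered ring with its two nitrogens side by side. In the other partner, C9 carries a methyl group and a hydrogen, and a double bond joins it to O2. You can now read the whole step: `O=C1CC/[N+:7](=[CH:4]\c2ccccc2)[N-:5]1.C[CH:9]=[O:2]>>C[C@@H:9]1[N:5]2C(=O)CC[N:7]2[C@@H:4](c2ccccc2)[O:2]1`.

The step drawn here, read from left to right, is a 1,3-dipolar cycloaddition of an azomethine imine to a carbonyl group.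

Compare the two sides and you see which atoms meet: C4 pairs with O2, and N5 pairs with C9. The atoms C4, N7 and N5 make up the three-atom chain that reacts, and C9 and O2 make up the two-atom unit. So C4-O2 forms and N5-C9 forms. C4-N7 drops to a single bond, and O2-C9 drops to a single bond. The product has two five-membered rings, and they share the bond between the two nitrogens. In that product, O2 stands between C4 and C9, and N5 still carries its carbonyl group. The transition state in this calculation has the exo shape.

For the numbers that come, unless the sentence names something else, read every energy as electronic energy at B3LYP-D3(BJ)/def2-SVP in the gas phase and every barrier as measured from the complex of the two partners. As for the wording, by bond order is meant the Wiberg bond order in the IAO basis, by charge the IAO charge.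

Now walk along the path with your eye on the two atom pairs. Take C4-O2 and N5-C9: the point at 3% of the stretch of the path in which the bonds change has an electronic energy at B3LYP-D3(BJ)/def2-SVP in the gas phase of 3.2 kcal/mol above the complex of the two partners, with 2.56 Å for C4-O2 (bond order 0.05), 2.45 Å for N5-C9 (0.10).

How high is the barrier? The calculation finds a barrier that comes to 12.6 kcal/mol in electronic energy above the complex of the two partners at B3LYP-D3(BJ)/def2-SVP in the gas phase. Beside it stands a barrier that comes to 10.3 kcal/mol in electronic energy above the complex of the two partners at ωB97M-V/def2-TZVP//B3LYP-D3(BJ)/def2-SVP in the gas phase.

And where does the transition state lie? 57% of the stretch of the path in which the bonds change lies before the transition state. The two forming bonds have made 44% of their change in bond order at the transition state, on average: by that measure (under 40% early, over 60% late) it is central; where it lies on the way, in per cent of the stretch, is another measure. The path runs in one stage.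

Return now to C4-O2 and N5-C9: the point at 96% of the stretch of the path in which the bonds change has an electronic energy at B3LYP-D3(BJ)/def2-SVP in the gas phase of 5.6 kcal/mol below the complex of the two partners, with 1.49 Å for C4-O2 (bond order 0.87), 1.53 Å for N5-C9 (0.89).

The path goes on beyond the point at 96% of that stretch: the energy there is still 6.7 kcal/mol above the minimum at the product end of the path. For the step as a whole, you have a reaction energy of -12.3 kcal/mol in electronic energy between the minima at the two ends of the path at B3LYP-D3(BJ)/def2-SVP in the gas phase. This step's reaction energy is better taken from ωB97M-V/def2-TZVP, which on the same geometries gives -19.9 kcal/mol.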